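The ring in which the bonds change holds six reacting atoms at the saddle point of `C[C:4]1=[CH:5][CH:7]=[CH:6]C1.C1COC([CH:3]=[O:9])O1>>C[C@:4]12C[C@H:6]([CH:7]=[CH:5]1)[O:9][C@@H:3]2C1OCCO1`. Going round it, the atoms are C4, C5, C7, C6, O9 and C3. The step drawn here, read from left to right, is a hetero-Diels-Alder reaction of a diene with a heterodienophile. The saddle point in question is the endo one.

Which bonds change between the two sides of the drawing? Two bonds form, C4-C3 and C6-O9. C4-C5, C7-C6 and C3-O9 each drop to a single bond, and C5-C7 rises to a double bond. C4 carries the methyl group, and C3 carries the ring with two oxygen atoms. The methylene carbon that joins C4 and C6 in the diene stays bonded to both, so the product is a bridged bicycle.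

At which level was this saddle point found? The saddle point and the minima on both sides were optimised at B3LYP-D3(BJ)/def2-SVP. The other two levels, M06-2X/6-311+G(d,p) and ωB97X-D/6-311+G(d,p), are single points on those geometries.

That leaves the questions about energy. What does a change of level do to the barrier of this step, and how high does the barrier stand at each level? What is the reaction energy at each level? Energies are given in electronic energy at B3LYP-D3(BJ)/def2-SVP in the gas phase and a barrier is counted from the separated molecules, unless something else is named.

The shifts settle the effect of a change of level. For this saddle point, going from B3LYP-D3(BJ)/def2-SVP to M06-2X/6-311+G(d,p)//B3LYP-D3(BJ)/def2-SVP, in electronic energy in the gas phase, raises the barrier, counted from the separated molecules, by 3.5 kcal/mol.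

The remaining level is next. For the same saddle point, going from B3LYP-D3(BJ)/def2-SVP to ωB97X-D/6-311+G(d,p)//B3LYP-D3(BJ)/def2-SVP, in electronic energy in the gas phase, raises the barrier, counted from the separated molecules, by 4.8 kcal/mol.

How high, then, is the barrier itself? Level after level on the same structures (the saddle point and the minima on both sides, from B3LYP-D3(BJ)/def2-SVP), the barrier in electronic energy above the separated molecules in the gas phase reads 9.2 kcal/mol at B3LYP-D3(BJ)/def2-SVP, 12.7 kcal/mol at M06-2X/6-311+G(d,p) and 14.0 kcal/mol at ωB97X-D/6-311+G(d,p).

What separates the two sides of the drawing in energy? The step carries a reaction energy of -14.5 kcal/mol in electronic energy between the separate, relaxed molecules of the two sides at B3LYP-D3(BJ)/def2-SVP in the gas phase. The single point on the same structures yields a reaction energy of -16.6 kcal/mol in electronic energy between the separate, relaxed molecules of the two sides at M06-2X/6-311+G(d,p)//B3LYP-D3(BJ)/def2-SVP in the gas phase. The remaining level of the series gives a reaction energy of -14.5 kcal/mol in electronic energy between the separate, relaxed molecules of the two sides at ωB97X-D/6-311+G(d,p)//B3LYP-D3(BJ)/def2-SVP in the gas phase.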